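Which bonds have to be made and broken in `Fc1cccc([N:9]=[N+:2]=[N-:5])c1.C[C:4](C)=[CH2:3]>>C[C:4]1(C)[N:5]=[N:2][N:9](c2cccc(F)c2)[CH2:3]1`, and what stands at the reacting atoms?

As drawn, from left to right, this step is a 1,3-dipolar cycloaddition of an azide to an alkene.

The bonds to be made are N9-C3 and N5-C4, so two bonds form, and both join the azide to the alkene. Neither partner loses an atom in this step. In the same step N9-N2 drops to a single bond and C3-C4 drops to a single bond.

The first molecule is an aryl azide. Its three nitrogens form a chain, N9, N2, N5, with N9 bonded to a benzene ring, a formal positive charge on N2 and a formal negative charge on N5. A fluorine stands on that ring, meta to the azide group. N5 carries no substituent.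

The second molecule is isobutene, and its double bond joins C3 to C4. C3 is a methylene end with two hydrogens. C4 bears two methyl groups and no hydrogen. As drawn, the aryl-bearing N9 meets the methylene end C3, and the bare terminal N5 meets C4 with its two methyl groups.

At the saddle point the reacting atoms form a ring of five atoms.

The product is a triazoline, with a new ring of five atoms built from three nitrogens and two carbons. The formal charges of the azide are absent from it. N9 now bears the aryl group inside the ring, N5 is bonded to C4, and a double bond joins N5 to N2.

Electronic energies in the gas phase, barriers from the separated molecules; both levels on geometries from B3LYP-D3(BJ)/def2-SVP.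

Between B3LYP/def2-SVP and B3LYP-D3(BJ)/def2-SVP this step's barrier moves by -6.8 kcal/mol: from 21.6 kcal/mol to 14.8 kcal/mol.

Its class, 443 steps computed alike, has a median of -7.8 kcal/mol for that change, with eight of ten from -9.4 kcal/mol to -6.3 kcal/mol: this step lies inside that span.

What to allow for on a next step of this class computed alike: 1.6 kcal/mol around the barrier at B3LYP/def2-SVP with the class's median added, as in eight of ten or more of these steps.

This step's own sum, 13.8 kcal/mol, misses its barrier at B3LYP-D3(BJ)/def2-SVP by 1.0 kcal/mol: within the allowance.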